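`C[NH:7][O:9][CH:6](C)O`

Two bonds carry this step: C6-N7 forms and C6-O9 breaks. In the reactant `C[NH:7][O:9][CH:6](C)O`, N7 and C6 are both attached to O9, so the nitrogen and the carbon stand on either side of one oxygen atom. In the product `C[N@@H+:7]([O-:9])[C@H:6](C)O`, C6 is attached to N7 directly, and O9 remains on N7 alone. The carbon has therefore passed from the oxygen to the neighbouring nitrogen, taking its methyl and hydroxyl groups with it. As drawn, the reactant has no formal charges, whereas the product has a positive formal charge on N7 and a negative one on O9. N7 keeps its hydrogen and its methyl group throughout, and both N7 and C6 are drawn as stereocentres in the product.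

The saddle point and the minima on both sides of it were optimised at B3LYP-D3(BJ)/def2-SVP in the gas phase. Each of the other levels discussed below enters as a single point on those structures. What this case can show is limited to one saddle point and four levels. How high is the barrier for the passage of C6 from O9 to N7? By how much does the number differ when the level is exchanged? What is the energy of the charge-separated product relative to the reactant?

A convention is needed for the energies: barriers are counted from the minimum at the reactant end of the path; unless something else is named they are given in electronic energy, in the gas phase, at B3LYP-D3(BJ)/def2-SVP.

The shifts are taken from the level of the geometry. For the same level without its dispersion term, in electronic energy in the gas phase, the change from B3LYP-D3(BJ)/def2-SVP to B3LYP/def2-SVP//B3LYP-D3(BJ)/def2-SVP raises the barrier, counted from the minimum at the reactant end of the path, by 1.2 kcal/mol. For the next level, in electronic energy in the gas phase, the change from B3LYP-D3(BJ)/def2-SVP to M06-2X/def2-TZVP//B3LYP-D3(BJ)/def2-SVP raises the barrier, counted from the minimum at the reactant end of the path, by 3.4 kcal/mol. For the last of the four, in electronic energy in the gas phase, the change from B3LYP-D3(BJ)/def2-SVP to ωB97M-V/def2-TZVP//B3LYP-D3(BJ)/def2-SVP moves the barrier, counted from the minimum at the reactant end of the path, by 0.7 kcal/mol, which counts as about the same.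

As for the barriers themselves, with the saddle point and the minima on both sides kept as optimised at B3LYP-D3(BJ)/def2-SVP, the barrier in electronic energy above the minimum at the reactant end of the path in the gas phase comes to 70.2 kcal/mol at B3LYP-D3(BJ)/def2-SVP, 71.4 kcal/mol at B3LYP/def2-SVP, 73.6 kcal/mol at M06-2X/def2-TZVP and 70.9 kcal/mol at ωB97M-V/def2-TZVP.

The reaction energies are given in the same order of levels. The geometry's own level yields a reaction energy of 13.6 kcal/mol in electronic energy between the minima at the two ends of the path at B3LYP-D3(BJ)/def2-SVP in the gas phase. Next stands a reaction energy of 15.9 kcal/mol in electronic energy between the minima at the two ends of the path at B3LYP/def2-SVP//B3LYP-D3(BJ)/def2-SVP in the gas phase. The third value is a reaction energy of 12.4 kcal/mol in electronic energy between the minima at the two ends of the path at M06-2X/def2-TZVP//B3LYP-D3(BJ)/def2-SVP in the gas phase. The calculation closes the series with a reaction energy of 12.7 kcal/mol in electronic energy between the minima at the two ends of the path at ωB97M-V/def2-TZVP//B3LYP-D3(BJ)/def2-SVP in the gas phase.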